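Question: how does the ring of `Oc1cc(O)[nH]n1` close to the bicyclic isomer `OC1=CC2(O)NN12`, where on the path does the transition state lie, and how high is the barrier?

Start from the drawn structures, `O[c:4]1[n:3][nH][c:1](O)[cH:7]1>>O[C:4]1=[CH:7][C:1]2(O)N[N:3]12`. The reactant is a five-membered ring of three carbons and two adjacent nitrogens. C1 carries a hydroxyl group and is bonded to the nitrogen that bears a hydrogen and to C7. C4 carries the other hydroxyl group and is bonded to N3 and to C7. C7 bears only a hydrogen. N3 has no substituent outside the ring and is bonded to the hydrogen-bearing nitrogen. C1 and N3 are therefore both neighbours of that nitrogen. In the product C1-N3 forms, so a three-membered ring of C1, N3 and the hydrogen-bearing nitrogen closes, fused to a four-membered ring of C1, C7, C4 and N3. No atom leaves or enters. In the product C1 has four single bonds, and a double bond is drawn between C4 and C7.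

What would one expect from these structures alone? The forecaster reasoned that the reactant would give up the stabilization of its delocalized ring, and that the product would be costly with its two fused small rings. It reasoned that the pi system would have to be disrupted while the new sigma bond was still weak, so the barrier should be very high. The forecaster judged that the hydroxyl group on C1 and the lone pair on N3 could offer only small help against these costs. The forecaster held that the product would lie well above the reactant, so the transition state should look like the product. The forecaster argued that only one bond would form, so the path should have one summit and no intermediate.

Now follow the path. Two conventions come first: unless something else is named, an energy here is an electronic energy at B3LYP-D3(BJ)/def2-SVP in the gas phase, and a barrier is counted from the minimum at the reactant end of the path; and by bond order is meant the Wiberg bond order in the IAO basis, by charge the IAO charge.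

The thing to watch is the distance between C1 and N3 and the bond order across it. Look at the summit: 43% into the stretch of the path in which the bonds change, the electronic energy at B3LYP-D3(BJ)/def2-SVP in the gas phase stands at 87.8 kcal/mol above the minimum at the reactant end of the path; C1-N3 is 1.79 Å long (bond order 0.49). On the location of the saddle point, the transition state comes at 43% of the stretch of the path in which the bonds change. On its character: the blind forecast that the transition state would be late does not hold: judged by how far the bond changes have come, the transition state is central.

Next look at the same pair of atoms near the product end of the stretch: 97% into the stretch of the path in which the bonds change, the electronic energy at B3LYP-D3(BJ)/def2-SVP in the gas phase stands at 81.9 kcal/mol above the minimum at the reactant end of the path; C1-N3 is 1.52 Å long (bond order 0.82). On the shape of the path: the blind forecast that the path would run in one stage holds: the path runs in one stage.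

How high is the climb? The calculation gives a barrier of 87.8 kcal/mol in electronic energy above the minimum at the reactant end of the path at B3LYP-D3(BJ)/def2-SVP in the gas phase. On the same geometries the calculation gives a barrier of 82.5 kcal/mol in electronic energy above the minimum at the reactant end of the path at ωB97M-V/def2-TZVP//B3LYP-D3(BJ)/def2-SVP in the gas phase. On the height: the blind forecast of 68.0 kcal/mol for the barrier in electronic energy above the minimum at the reactant end of the path at B3LYP-D3(BJ)/def2-SVP in the gas phase came out 19.8 kcal/mol too low.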